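`N[O:4]/[CH:3]=[C:6](/N)[C:5](N)=O`

Take the ring of four atoms in which the bonds change at the saddle point: C3, O4, C5 and C6. You can pick out all four in the reaction as drawn: `N[O:4]/[CH:3]=[C:6](/N)[C:5](N)=O>>N[O:4][C:5](N)=O.N[C:6]#[CH:3]`. The steps of one class all share one pattern of changing bonds between the same elements; in this step a carbon-oxygen bond forms, a carbon-carbon bond breaks, a carbon-oxygen bond breaks and a carbon-carbon double bond becomes a triple bond; the members are steps that start from one molecule, taken from a public data set and computed anew. In the steps of one class the same bonds change and the same ones share an atom; the members have at most 10 non-hydrogen atoms.

What is the molecule on the left? It is an open-chain alkene, and C3 and C6 are its two double-bonded carbons. What sits on C3? You find one hydrogen and the oxygen O4, and O4 in turn carries an amino group, so C3 bears an aminooxy group. And on C6? That carbon bears an amino group of its own and the carbon C5. C5 is a carbonyl carbon with a further amino group on it, so C6 bears a primary amide group. The molecule has three nitrogens, each in an amino group, and two oxygens, O4 and the carbonyl oxygen.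

Which bonds change? C5-O4 forms, joining the oxygen on C3 to the carbonyl carbon. C5-C6 breaks, and C3-O4 breaks. C6-C3 rises to a triple bond. What is new on the right? One molecule has become two. In one product, C5 bears O4 where it bore C6. The other product is an alkyne, with C3 and C6 as its triple-bonded carbons.

Measured from the minimum at the reactant end of the path, the two barriers share one level, B3LYP-D3(BJ)/def2-SVP, which also gave geometries and harmonic frequencies; the gas counts as ideal, 1 atm, 298.15 K; in this class one molecule passes through the saddle point. From electronic to Gibbs free energy a barrier adds three changes: zero-point energy, thermal enthalpy, and entropy times minus the temperature. -4.5 kcal/mol: that is the correction of this step, whose barrier is 88.3 kcal/mol in electronic energy and 83.8 kcal/mol in free energy. The entropy term alone comes to -1.2 kcal/mol: a single molecule keeps its translation and nearly all its rotation on the way to the saddle point. Counted over 78 of the class's steps, the correction has a median of -3.0 kcal/mol; the middle four fifths reach from -4.5 kcal/mol to -2.0 kcal/mol; the step told here lies at the lower end of that range. An estimate for a further step of the class: its electronic barrier with 3.0 kcal/mol taken off, give or take 1.5 kcal/mol; at least four counted steps in five bear that out. Checked on this step itself: 85.3 kcal/mol from the rule, 83.8 kcal/mol from the calculation, a distance of 1.5 kcal/mol, inside the margin.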